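`C=C/[CH:1]=[CH:5]\[CH:4]=[CH:9]/[CH2:2]c1ccccn1>>C=C[CH2:1]/[CH:5]=[CH:4]\[CH:9]=[CH:2]\c1ccccn1`

`C=C/[CH:1]=[CH:5]\[CH:4]=[CH:9]/[CH2:2]C(F)(F)F>>C=C[CH2:1]/[CH:5]=[CH:4]\[CH:9]=[CH:2]\C(F)(F)F`

The two reactions shown share their class: either one, taken from left to right as drawn, is a [1,5]-sigmatropic hydrogen shift.

The 2-pyridyl member and the trifluoromethyl member share one labelled carbon chain, which runs C1, C5, C4, C9, C2 and carries a vinyl group on C1. On the left-hand side of each reaction, C1 and C5 are joined by a double bond, as are C4 and C9, while C2 is a saturated carbon that bears H2 and one further hydrogen. On the right-hand side, the former H2 stands on C1, now a saturated carbon with two hydrogens, and the double bonds lie between C5 and C4 and between C9 and C2. In both reactions H2-C1 forms and H2-C2 breaks. C2-C9 rises to a double bond, and so does C4-C5. C9-C4 drops to a single bond, and so does C5-C1. The one group that is changed is the substituent on C2: a pyridine ring, attached through the carbon next to its nitrogen, in the 2-pyridyl member, and a trifluoromethyl group in the trifluoromethyl member. On both sides that group sits directly on C2, an atom whose bonds change: the saturated carbon that holds H2 on the left-hand side, the doubly bonded carbon on the right-hand side.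

Either member's reaction energy is a difference between the reactant and the product, each at its lowest located minimum: right-hand side less left-hand side; lower means more negative or less positive, and a lower member is named only where the two differ by more than 1.0 kcal/mol; the same structures, those optimised in the gas phase, are used in both media; the level B3LYP-D3(BJ)/def2-SVP and electronic energy are common to the four reaction energies.

In the gas phase the 2-pyridyl member shows a reaction energy of -0.1 kcal/mol, the trifluoromethyl member one of 7.8 kcal/mol; the difference comes to 7.9 kcal/mol, and the lower value belongs to the 2-pyridyl member.

In a conductor-like polarizable continuum model of toluene the reaction energy of the 2-pyridyl member is -0.1 kcal/mol and that of the trifluoromethyl member 8.0 kcal/mol; the 2-pyridyl member's reaction energy is the lower of the two, by 8.1 kcal/mol.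

The difference, the trifluoromethyl member's reaction energy less the 2-pyridyl member's, is itself a reaction energy: that of a formal exchange, the trifluoromethyl member's reaction run forwards and the 2-pyridyl member's run backwards.

The 2-pyridyl member's reaction energy shifts by 0.0 kcal/mol between the gas phase and the conductor-like model of toluene; the trifluoromethyl member's shifts by +0.2 kcal/mol; the difference was +7.9 kcal/mol and becomes +8.1 kcal/mol: a change of 0.2 kcal/mol.

The count for this class covers 146 pairs built from 105 reactions: a reaction energy shifts by 0.2 kcal/mol in the median, a difference by 0.2 kcal/mol (sizes only); eight in ten differences change by 0.4 kcal/mol at most; a lower member is named in the gas phase in 81 pairs; in the conductor-like model of toluene that member stays lower in 71, gives way in none, and the call is too close in 10; this pair is part of that count.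

For a pair of the class that was not counted, the difference in the gas phase is kept as the estimate in the conductor-like model of toluene, with 0.4 kcal/mol either way covering eight cases out of ten; of the 81 ranked pairs the ranking survives in 71; here the difference is no steadier than a single reaction energy, whose median shift is 0.2 kcal/mol against 0.2 kcal/mol; the counts compare one setting with the other and give no verdict on the continuum model.

For this pair the rule is off by 0.2 kcal/mol, a miss within the 0.4 kcal/mol that covers eight pairs in ten; the 2-pyridyl member stays the lower member, in the gas phase and in the conductor-like model of toluene.

How often such an estimate holds was counted on some computed cases of the class; for further cases it may hold less often.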